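In `C/[CH:8]=[CH:3]/[CH:2]=[CH:5]/CO.N#C[C:7]#[C:1]C#N>>C[C@H:8]1[CH:3]=[CH:2][C@@H:5](CO)[C:1](C#N)=[C:7]1C#N`, a methyl group stands on C8 and a hydroxymethyl group on C5, at the two ends of the double bonds C8-C3 and C2-C5, which are joined through C3-C2. On the other partner, C7 and C1 share a triple bond, and each of these two carbons carries a cyano group. Two bonds form: C8-C7 and C5-C1. They close a six-membered ring through C8, C3, C2, C5, C1 and C7. C3-C2 rises to a double bond, C8-C3 drops to a single bond, C2-C5 drops to a single bond, and C7-C1 drops from a triple to a double bond. In the product, the methyl-bearing C8 is bonded to C7 and the hydroxymethyl-bearing C5 to C1, and both C7 and C1 keep their cyano groups. As drawn, from left to right, this step is a Diels-Alder reaction with an alkyne as the dienophile. The saddle point of this step and the minima on both sides were optimised at B3LYP-D3(BJ)/def2-SVP, and each of five further levels is a single point on those geometries. How high is the barrier at each level? How far does the number differ from one level to another? What reaction energy goes with each level? Energies are given in electronic energy at B3LYP-D3(BJ)/def2-SVP in the gas phase and a barrier is counted from the separated molecules, unless something else is named.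

Each shift starts from the geometry's own level. For the first single point, from B3LYP-D3(BJ)/def2-SVP to B3LYP/6-31G(d)//B3LYP-D3(BJ)/def2-SVP the barrier, counted from the separated molecules, rises by 10.1 kcal/mol; both barriers are in electronic energy in the gas phase. For the next pair of levels, which share one functional name and differ in basis set, from B3LYP-D3(BJ)/def2-SVP to M06-2X/6-311+G(d,p)//B3LYP-D3(BJ)/def2-SVP the barrier, counted from the separated molecules, rises by 3.9 kcal/mol; both barriers are in electronic energy in the gas phase. For the second basis set of that pair, from B3LYP-D3(BJ)/def2-SVP to M06-2X/def2-TZVP//B3LYP-D3(BJ)/def2-SVP the barrier, counted from the separated molecules, rises by 5.5 kcal/mol; both barriers are in electronic energy in the gas phase. The last pair is built the same way, and for its first member from B3LYP-D3(BJ)/def2-SVP to ωB97X-D/6-311+G(d,p)//B3LYP-D3(BJ)/def2-SVP the barrier, counted from the separated molecules, rises by 5.9 kcal/mol; both barriers are in electronic energy in the gas phase. For its second member, from B3LYP-D3(BJ)/def2-SVP to ωB97X-D/def2-TZVP//B3LYP-D3(BJ)/def2-SVP the barrier, counted from the separated molecules, rises by 7.2 kcal/mol; both barriers are in electronic energy in the gas phase.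

What, then, are the barriers themselves? With the saddle point and the minima on both sides kept as optimised at B3LYP-D3(BJ)/def2-SVP, the barrier in electronic energy above the separated molecules in the gas phase comes to 5.6 kcal/mol at B3LYP-D3(BJ)/def2-SVP, 15.7 kcal/mol at B3LYP/6-31G(d), 9.5 kcal/mol at M06-2X/6-311+G(d,p), 11.1 kcal/mol at M06-2X/def2-TZVP, 11.5 kcal/mol at ωB97X-D/6-311+G(d,p) and 12.8 kcal/mol at ωB97X-D/def2-TZVP.

Now the reaction energies, in the same order of levels. The geometry's own level has a reaction energy of -65.8 kcal/mol in electronic energy between the separate, relaxed molecules of the two sides at B3LYP-D3(BJ)/def2-SVP in the gas phase. The first single point has a reaction energy of -54.9 kcal/mol in electronic energy between the separate, relaxed molecules of the two sides at B3LYP/6-31G(d)//B3LYP-D3(BJ)/def2-SVP in the gas phase. The next pair of levels has a reaction energy of -68.7 kcal/mol in electronic energy between the separate, relaxed molecules of the two sides at M06-2X/6-311+G(d,p)//B3LYP-D3(BJ)/def2-SVP in the gas phase and a reaction energy of -66.4 kcal/mol in electronic energy between the separate, relaxed molecules of the two sides at M06-2X/def2-TZVP//B3LYP-D3(BJ)/def2-SVP in the gas phase. The last pair has a reaction energy of -70.2 kcal/mol in electronic energy between the separate, relaxed molecules of the two sides at ωB97X-D/6-311+G(d,p)//B3LYP-D3(BJ)/def2-SVP in the gas phase and a reaction energy of -68.6 kcal/mol in electronic energy between the separate, relaxed molecules of the two sides at ωB97X-D/def2-TZVP//B3LYP-D3(BJ)/def2-SVP in the gas phase.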